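Which bonds have to be made and broken in `CC/[N:3]=[C:9](\C)[N:4](C)[C:7](=O)COC(C)=O>>CC[N:3](/[C:9](C)=[N:4]/C)[C:7](=O)COC(C)=O`, and how high is the barrier to the change?

One bond has to be made and one broken: C7-N3 forms and C7-N4 breaks. As drawn, from left to right, this step is a 1,3-shift of an acyl group between the two nitrogens of an amidine. The drawn structures show two further changes: N4-C9 rises to a double bond and C9-N3 drops to a single bond.

Take the reactant atom by atom. Its amidine carbon is C9, which bears a methyl group and stands between the two nitrogens, joined to N3 by a double bond and to N4 by a single bond. N3 carries an ethyl group. N4 carries a methyl group and the acyl group, which is attached through its carbonyl carbon, C7. Besides its carbonyl oxygen, C7 bears a methylene group. That methylene group is joined through an oxygen atom to an acetyl group, and the chain ends there as an acetate ester with a second carbonyl. None of the bonds of this ester end stand among those that change. The ethyl group and the two methyl groups also keep all their bonds. The four reacting atoms are C7, N3, N4 and C9. Reactant and product are isomers, and each is an open chain with no formal charge on any atom.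

In the product, N3 bears the acyl group through the new bond to C7, beside its ethyl group and C9, while N4 bears its methyl group and the new double bond to C9.

Both barriers are electronic energies in the gas phase, counted from the reactant at its lowest located minimum, on geometries from B3LYP-D3(BJ)/def2-SVP. Between B3LYP-D3(BJ)/def2-SVP and B3LYP-D3(BJ)/def2-TZVP this step's barrier moves by +1.2 kcal/mol: from 26.5 kcal/mol to 27.7 kcal/mol. For that change the class's median is +0.2 kcal/mol over 51 steps computed alike; eight of ten lie between -0.3 kcal/mol and +1.0 kcal/mol; this step lies over the upper end of that span. A small median move, +0.2 kcal/mol: what counts on a next step of this class computed alike is the allowance, 0.8 kcal/mol around the barrier at B3LYP-D3(BJ)/def2-SVP with the median added: it held in eight of ten or more of these steps. On this step itself 26.5 kcal/mol with the median added gives 26.7 kcal/mol, 1.0 kcal/mol from the 27.7 kcal/mol at B3LYP-D3(BJ)/def2-TZVP: outside that allowance; without the median added the miss is 1.2 kcal/mol; this step is one of the 51 steps counted.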